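Look at what sits around the reacting atoms in this reaction: `c1([c:9]ccn(c1=O)CC(=O)N1CCCC1)N(C(C)=O)C[CH:3]=[CH2:5]>>C1[CH:3][CH2:5][c:9]2c(c(=O)n(CC(=O)N3CCCC3)cc2)N1C(C)=O`. In the reactant the unpaired electron sits on C9, a ring carbon. Its ring neighbour carries a nitrogen, and that nitrogen bears an acetyl group and an allyl group. C3 and C5 are the two alkene carbons of the allyl group, and C5 is its methylene end. Which bonds change? C5-C9 forms, and C5-C3 falls to a single bond. In the product the unpaired electron sits on C3. As drawn, the step is a closure of a six-membered ring by an aryl radical at an allyl group.

What would you expect from these structures? The forecaster reasoned that a very reactive radical becomes a more stable alkyl radical here. It argued that a carbon-carbon single bond replaces a pi bond, so the step should release much energy. The transition state should therefore come early, with a long forming bond. The tether should compress the approach only modestly. Addition to such an alkene should be cheap in itself. The short tether would have to bend for the radical orbital to reach C5, and that should add to the cost. Freezing the rotations of the allyl chain should add free energy as well.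

Now the transition state. Take the alkene bond: the computed structures give C5-C3 of length 1.32 Å at the start of the path, then C5-C3 at 1.35 Å at the saddle point. The forming bond shows a C5-C9 separation of 2.33 Å in the transition structure. The forecast of 2.30 Å for C5-C9 lay 0.03 Å too short.

How high does the barrier lie? Gas-phase free energy (low modes treated after Grimme, 1 atm and 298 K) is meant, counted from the minimum on the reactant side. Both energies and geometries were produced by a neural network potential, OrbMol v2. The climb comes out as a 4.1 kcal/mol barrier. The blind guess of 9.5 kcal/mol for the barrier ended up 5.4 kcal/mol too high. The path began from one initial conformer.

And the product side? The computed structure shows C5-C9 of length 1.51 Å at the product end and C5-C3 at 1.49 Å at the end of the path. For the energy of the whole step, the calculation shows a -37.4 kcal/mol reaction energy from the first minimum to the last. The potential was fitted to ωB97M-V in def2-TZVPD.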